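`[CH:3]#[N+:4][S-:1].c1coc([C:9]2=[CH:8]CCCC2)n1>>c1coc([C@@:9]23CCCC[C@@H:8]2[CH:3]=[N:4][S:1]3)n1`

`[CH:3]#[N+:4][S-:1].CC(=O)O[C:9]1=[CH:8]CCCC1>>CC(=O)O[C@:9]12CCCC[C@H:8]1[CH:3]=[N:4][S:1]2`

The two reactions shown share their class: either one, taken from left to right as drawn, is a 1,3-dipolar cycloaddition of a nitrile sulfide to an alkene.

The single change between the two structures is the group on C9: an oxazol-2-yl ring in the oxazol-2-yl member, an acetoxy group in the acetoxy member. On the left-hand side of each reaction stand two molecules. One is the nitrile sulfide, a chain of C3, N4 and S1 with a triple bond C3-N4, a formal positive charge on N4 and a formal negative charge on S1. The other is a cyclohexene whose ring double bond joins C8 to C9. On the right-hand side stands one molecule: a five-membered ring holding one nitrogen and one sulfur atom, fused to a six-membered carbon ring. Its new bonds, in either member, are C3-C8 and S1-C9. C8-C9 drops to a single bond, and C8 and C9 belong to both rings. C3-N4 is drawn double there, and the formal charges are gone. The group sits directly on C9, an atom whose bonds change: on the left-hand side C9 is a carbon of the double bond, on the right-hand side the ring-fusion carbon that carries S1. The oxazol-2-yl ring is attached through the carbon between its oxygen and nitrogen, the acetoxy group through its ester oxygen.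

Neither the kind of energy nor the medium changes: each number is an electronic reaction energy in the gas phase; a difference of 1.0 kcal/mol or less is too close to call; above that, the lower reaction energy is the more negative or less positive one; right-hand side less left-hand side, taken between the separate, relaxed molecules of the two sides: that is either member's reaction energy; at neither level is a structure relaxed again: reactants and products stand as optimised at B3LYP-D3(BJ)/def2-SVP. At B3LYP-D3(BJ)/def2-SVP the reaction energy of the oxazol-2-yl member is -40.4 kcal/mol and that of the acetoxy member -44.9 kcal/mol: the acetoxy member is lower in reaction energy by 4.5 kcal/mol. The oxazol-2-yl member has a reaction energy of -36.9 kcal/mol at B3LYP-D3(BJ)/def2-TZVP, the acetoxy member one of -41.8 kcal/mol, so that the acetoxy member lies 4.9 kcal/mol lower. Run the acetoxy member's reaction forwards and the oxazol-2-yl member's backwards, on paper: the energy of that exchange is the acetoxy member's reaction energy less the oxazol-2-yl member's. As the level changes, the oxazol-2-yl member's reaction energy shifts by +3.5 kcal/mol, the acetoxy member's by +3.1 kcal/mol; the difference between the two changes by 0.4 kcal/mol, from -4.5 kcal/mol to -4.9 kcal/mol. Within the class (1,131 counted pairs from 621 reactions), a pair's difference changes by a median of 0.5 kcal/mol, against 3.6 kcal/mol for a reaction energy alone, both as sizes; in eight pairs out of ten the change is 1.1 kcal/mol or less; a lower member is named at B3LYP-D3(BJ)/def2-SVP in 879 pairs; at B3LYP-D3(BJ)/def2-TZVP that member stays lower in 820, gives way in none, and the call is too close in 59; this pair is part of that count. On a further pair from this class, take the difference at B3LYP-D3(BJ)/def2-TZVP to be its value at B3LYP-D3(BJ)/def2-SVP: within 1.1 kcal/mol of that value eight times out of ten; the lower member stays the lower in 820 of 879 pairs that can be ranked; single reaction energies are shifted at least twice as much, 3.6 kcal/mol against 0.5 kcal/mol in the median; the counts compare one setting with the other and give no verdict on either level. The rule, applied to this pair, misses by 0.4 kcal/mol, within the 1.1 kcal/mol allowed; at B3LYP-D3(BJ)/def2-SVP as at B3LYP-D3(BJ)/def2-TZVP, the lower reaction energy belongs to the acetoxy member.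

How often such an estimate holds was counted on some computed cases of the class; for further cases it may hold less often.

With the geometries unchanged, a better level, ωB97M-V/def2-TZVP, gives reaction energies of -48.4 kcal/mol for the oxazol-2-yl member and -52.3 kcal/mol for the acetoxy member.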